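`[Pd+:3](<-[P:2](C)(C)C)(<-[OH:6][B-:1](O)(O)[c:4]1ccc(F)cc1)[c:5]1n(c(C(N2CCC(CC2)C(NCCC)=O)=O)cc1)Cc1ccc(OC)cc1`

The fluorophenyl ring sits on boron B1 through C4, and the pyrrolyl ring, carrying the amide and the methoxybenzyl group, sits on palladium Pd3 through C5. Here is the step: `[Pd+:3](<-[P:2](C)(C)C)(<-[OH:6][B-:1](O)(O)[c:4]1ccc(F)cc1)[c:5]1n(c(C(N2CCC(CC2)C(NCCC)=O)=O)cc1)Cc1ccc(OC)cc1>>[Pd:3]([c:5]1n(c(C(=O)N2CCC(CC2)C(NCCC)=O)cc1)Cc1ccc(cc1)OC)(<-[OH:6][B:1](O)O)([c:4]1ccc(cc1)F)<-[P:2](C)(C)C`. The step is an aryl transfer from boron to palladium (a transmetalation). Pd3 also holds P2 and the hydroxyl oxygen O6, and B1 carries O6 and two further hydroxyl groups besides C4. Both geometries and energies come from a neural network potential named OrbMol v2. P2 belongs to trimethylphosphine. The drawing leaves it out, but C4 bridges B1 and Pd3 from the start. Count the ring through Pd3, O6, B1 and C4, and you find four atoms. Pd3-C4 forms and C4-B1 breaks.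

The forecaster saw only the drawing and reasoned from it. It judged Pd3 a cationic centre held by two strong donors, the phosphine and the electron-rich pyrrolyl carbon, with the negatively charged borate attached through O6. C4 already leaned into the open site opposite P2, so the four-membered ring looked preorganised and little reorganisation seemed necessary. The electron-rich borate carbon was thought ready to migrate, with the para fluorine and the amide-bearing pyrrolyl group playing minor parts, yet the strained ring and the strong hold of P2 on the site opposite it were held to keep some barrier in place. The saddle point was pictured as moderately early to central, with C4-B1 stretched and Pd3-C4 already well along toward its final length. The collapse of charge separation and the new palladium-aryl bond were expected to outweigh the weak donation of neutral boric acid and the crowding of two aryl groups, leaving the step clearly exothermic.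

Now for the calculation. The potential aims to copy ωB97M-V with def2-TZVPD. How hard is this step? The scale is gas-phase electronic energy, from the first minimum. The path crosses a barrier of 10.7 kcal/mol. The path was traced from a single starting conformer. The guess of 10.0 kcal/mol for the barrier proved 0.7 kcal/mol too low. The step ends 3.7 kcal/mol below its start. The finish then faces 14.4 kcal/mol for the reverse step. The guess of -14.0 kcal/mol for the end minus the start lay 10.3 kcal/mol too low.

Next come the two bonds that change. At the top Pd3-C4 stands at 2.16 Å; it is 2.37 Å at the outset and 2.04 Å at the finish. On the forming bond at the transition state the forecaster gave 2.22 Å, which is 0.06 Å too long. At the outset C4-B1 is 1.65 Å, at the top 2.00 Å. The guess of 1.85 Å for the breaking bond at the transition state turned out 0.15 Å too short.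

Boron tells its own story. B1-O6 is 1.55 Å at the outset, 1.47 Å at the top and 1.38 Å at the finish. The sum of the three oxygen-boron-oxygen angles at B1 reads 343° at the top, against 329° at the outset and 360° at the finish.

Palladium finishes the picture. Pd3-O6 is 2.12 Å at the outset and 2.15 Å at the top. Pd3-C5 comes to 1.98 Å at the top, against 1.98 Å at the outset and 1.97 Å at the finish. The angle C5-Pd3-O6 moves from 178° through 176° at the top to 175°. Around Pd3, C4 faces P2 and O6 faces C5 at the top. No further arrangement of the groups round palladium was computed.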